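How do I read this step from its structures, and what does its barrier come to?

Let us begin with the groups on the reacting atoms, as they stand in the drawing: `C/[N+:4]([CH2-:10])=[CH:6]\[C:3](C)=[O:2].C[C:9]#[C:8]c1ncco1>>C[N:4]1[CH2:10][C:8](c2ncco2)=[C:9](C)[C@H:6]1[C:3](C)=[O:2]`. The step drawn here, read from left to right, is a 1,3-dipolar cycloaddition of an azomethine ylide to an alkyne.

The ylide is a chain of three atoms with formal charges drawn on it. C10 is a methylene end with a formal negative charge, N4 carries the formal positive charge and a methyl group, and C6 is double-bonded to N4. C6 also bears one hydrogen and an acetyl group, whose carbonyl carbon is C3 and whose oxygen is O2. In the alkyne, the triple bond joins C8 and C9. C9 bears a methyl group. C8 bears an oxazole ring, attached through the ring carbon that lies between the ring nitrogen and the ring oxygen.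

Two bonds form. C6-C9 joins the acetyl-bearing end of the ylide to the methyl-bearing alkyne carbon, and C10-C8 joins the methylene end to the oxazole-bearing alkyne carbon. The product holds a new five-membered ring made of N4, C10, C8, C9 and C6. In that ring C9-C8 is a double bond, with the methyl group on C9 and the oxazole ring on C8. N4-C6 drops to a single bond, N4 is a neutral amine nitrogen, and C6 is a stereocentre bearing its hydrogen and the acetyl group.

Geometries from B3LYP-D3(BJ)/def2-SVP; on them electronic energies in the gas phase, barriers from the complex of the two partners. 13.3 kcal/mol at B3LYP/def2-SVP, 10.3 kcal/mol at B3LYP-D3(BJ)/def2-SVP: this step's barrier moves by -3.0 kcal/mol between the two. The median move among 37 steps of its class computed alike is -2.3 kcal/mol; between -3.1 kcal/mol and -1.0 kcal/mol fall eight of ten moves: this step lies inside that span. The B3LYP-D3(BJ)/def2-SVP barrier of a next step computed alike is estimated from its B3LYP/def2-SVP barrier by adding the class's median, and 1.3 kcal/mol is the allowance: in eight of ten cases or more a counted step stayed within the allowance. With no median added, this step's two barriers, 13.3 kcal/mol and 10.3 kcal/mol, are 3.0 kcal/mol apart; counting the median in, the sum is 11.0 kcal/mol, the distance 0.7 kcal/mol: within the allowance. This step is itself among the 37 steps counted.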